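In `CC[N+:8](=[CH2:7])[O-:3].Fc1cc(F)cc([C:9]#[N:4])c1>>CC[N:8]1[CH2:7][N:4]=[C:9](c2cc(F)cc(F)c2)[O:3]1`, the bonds that have to be made are C7-N4 and O3-C9; on the side of what is broken, C7-N8 drops to a single bond, N4-C9 is triple on the left and double on the right, and no pair of atoms bonded on the left is parted on the right. The step drawn here, read from left to right, is a 1,3-dipolar cycloaddition of a nitrone to a nitrile. The nitrone, `[CH2:7]=[N+:8]([O-:3])CC`, has a chain of three heavy atoms, C7, N8 and O3. C7 is a methylene end, carrying two hydrogens and a double bond to N8. N8 carries the formal positive charge and an ethyl group, and O3, singly bonded to N8, carries the formal negative charge. The nitrile, `[N:4]#[C:9]c1cc(F)cc(F)c1`, has its cyano group on a benzene ring that also bears two fluorine atoms, each meta to the cyano group and meta to the other fluorine. C9 is the cyano carbon, bonded to that ring, and N4 is the terminal nitrogen, with C9 as its only neighbour. The right side of the step holds one molecule, `CC[N:8]1[CH2:7][N:4]=[C:9](c2cc(F)cc(F)c2)[O:3]1`. Its ring has five atoms, in the sequence O3, N8, C7, N4, C9, and C7 is a methylene group between two nitrogens. C9 has three neighbours: O3, N4 and the fluorinated benzene ring. The product carries formal charges on none of its atoms, with N8 and O3 both neutral ring atoms. A reaction energy is the difference between the separate, relaxed molecules of the two sides; the comparison is of electronic energies in the gas phase; both levels are run on one set of geometries, from B3LYP-D3(BJ)/def2-SVP. For this step the calculation gives a reaction energy of -23.5 kcal/mol at B3LYP/def2-SVP and of -29.7 kcal/mol at B3LYP-D3(BJ)/def2-SVP: the reaction energy shifts by -6.2 kcal/mol. Within the class, over 67 counted steps, the shift has a median of -5.8 kcal/mol, eight of ten from -6.9 kcal/mol to -4.8 kcal/mol; among those counted, this step lies inside that span. Given a further step of the class, take 5.8 kcal/mol off the value at B3LYP/def2-SVP, and the result estimates that step's reaction energy at B3LYP-D3(BJ)/def2-SVP, allowing 1.1 kcal/mol, as far as that span reaches from the median; the margin is on the shift between the two levels alone, not on how accurate either level is. This step by the rule: -23.5 kcal/mol less 5.8 kcal/mol comes to -29.3 kcal/mol, against -29.7 kcal/mol at B3LYP-D3(BJ)/def2-SVP, a gap of 0.4 kcal/mol, inside the margin.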